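Student: If a paper quotes one barrier for this acyl shift, how far does that number move when the level of theory is changed?

Let us begin with the molecule itself, `[H]/N=N\[C:2](C)=[N:9]\[NH:3][C:6](C)=O`. C2 carries a methyl group and a diazene unit, and it is doubly bonded to N9. N9 is singly bonded to N3, which bears one hydrogen and the acetyl carbon C6. C6 in turn holds a methyl group and a carbonyl oxygen. In the product, `[H]/N=N\[C:2](C)=[N+:9](/[C:6](C)=O)[NH-:3]`, the acetyl group sits on N9, which is drawn with a positive formal charge, and N3 keeps its hydrogen and is drawn with a negative formal charge. Reading one structure against the other, the bond C6-N9 forms and the bond N3-C6 breaks. The acetyl carbon moves from one nitrogen to its direct neighbour, so at the saddle point the reacting atoms N3, C6 and N9 make up a ring of three atoms.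

That much comes from the drawings. What they leave open is the energy. How high is the climb to that three-membered arrangement? And what does each of the other levels make of it?

A word on how the numbers are defined comes before any of them: the level is B3LYP-D3(BJ)/def2-SVP in the gas phase and the energies are given in electronic energy, unless something else is named; a barrier is counted from the minimum at the reactant end of the path. The saddle point and the minima on either side were optimised at that level, and every other level is a single point on those same structures.

Now the barriers. The calculation gives a barrier in electronic energy above the minimum at the reactant end of the path at B3LYP-D3(BJ)/def2-SVP in the gas phase that comes to 59.2 kcal/mol. Leaving the dispersion term off, it gives a barrier in electronic energy above the minimum at the reactant end of the path at B3LYP/def2-SVP//B3LYP-D3(BJ)/def2-SVP in the gas phase that comes to 59.9 kcal/mol. Turning to the next level by name, the calculation gives a barrier in electronic energy above the minimum at the reactant end of the path at M06-2X/def2-TZVP//B3LYP-D3(BJ)/def2-SVP in the gas phase that comes to 60.0 kcal/mol. The fourth level yields a barrier in electronic energy above the minimum at the reactant end of the path at ωB97M-V/def2-TZVP//B3LYP-D3(BJ)/def2-SVP in the gas phase that comes to 60.5 kcal/mol.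

The reaction energies are a separate matter. Where does the charge-separated product lie against the starting hydrazide? For the geometry's own level the calculation gives a reaction energy of 41.3 kcal/mol in electronic energy between the minima at the two ends of the path at B3LYP-D3(BJ)/def2-SVP in the gas phase. Next comes a reaction energy of 43.2 kcal/mol in electronic energy between the minima at the two ends of the path at B3LYP/def2-SVP//B3LYP-D3(BJ)/def2-SVP in the gas phase. After that the calculation gives a reaction energy of 43.9 kcal/mol in electronic energy between the minima at the two ends of the path at M06-2X/def2-TZVP//B3LYP-D3(BJ)/def2-SVP in the gas phase. The remaining level gives a reaction energy of 45.1 kcal/mol in electronic energy between the minima at the two ends of the path at ωB97M-V/def2-TZVP//B3LYP-D3(BJ)/def2-SVP in the gas phase.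

That brings us to your question, the shifts of the barrier, taken in the same order of levels. According to the calculation, set against B3LYP-D3(BJ)/def2-SVP, B3LYP/def2-SVP//B3LYP-D3(BJ)/def2-SVP moves the barrier, counted from the minimum at the reactant end of the path, by 0.7 kcal/mol, which counts as about the same, both in electronic energy in the gas phase. Going on, set against B3LYP-D3(BJ)/def2-SVP, M06-2X/def2-TZVP//B3LYP-D3(BJ)/def2-SVP moves the barrier, counted from the minimum at the reactant end of the path, by 0.8 kcal/mol, which counts as about the same, both in electronic energy in the gas phase. Finally, set against B3LYP-D3(BJ)/def2-SVP, ωB97M-V/def2-TZVP//B3LYP-D3(BJ)/def2-SVP raises the barrier, counted from the minimum at the reactant end of the path, by 1.3 kcal/mol, both in electronic energy in the gas phase.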